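`N[C:1](O)=[O:2].N/[CH:9]=[CH:8]\N`

Notes to self on a four-membered ring closure. The ring of atoms in which the bonds change is C1, O2, C9 and C8, and at the saddle point these reacting atoms form a ring of four. The two starting molecules are `N[C:1](O)=[O:2]` and `N/[CH:9]=[CH:8]\N`. In the one, C1 carries an amino group, a hydroxyl group and the doubly bonded O2. In the other, C8 and C9 are the two ends of a carbon-carbon double bond, each with an amino group and a hydrogen. The product is `N[C:1]1(O)[O:2][CH:9](N)[CH:8]1N`. Reading the drawn structures: C1-C8 forms and O2-C9 forms. C1-O2 drops to a single bond, and C8-C9 drops to a single bond. Every substituent stays where it was, so the whole step is this one exchange of bonds among four atoms.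

Convention for the energies, so that I know later what I wrote down: barriers are counted from the separated molecules; unless something else is named they are given in electronic energy, in the gas phase, at B3LYP-D3(BJ)/def2-SVP. The geometries come from B3LYP-D3(BJ)/def2-SVP, and each other level is a single point on them.

Questions to keep open while going through the levels. How high is the climb to this saddle point? How does the number move when the dispersion term is left out? How does it move at each of the other two levels?

Barriers come before shifts. As the calculation gives it, with the saddle point and the minima on both sides kept as optimised at B3LYP-D3(BJ)/def2-SVP, the barrier in electronic energy above the separated molecules in the gas phase comes to 36.7 kcal/mol at B3LYP-D3(BJ)/def2-SVP, 42.6 kcal/mol at B3LYP/def2-SVP, 38.1 kcal/mol at M06-2X/def2-TZVP and 36.1 kcal/mol at ωB97M-V/def2-TZVP.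

Now the part that belongs to the dispersion term alone. According to the calculation, at B3LYP-D3(BJ)/def2-SVP, in electronic energy, the D3(BJ) dispersion term lowers the barrier, counted from the separated molecules, by 5.8 kcal/mol.

Then the shifts against the geometry's own level, in the same order of levels. For the one, the calculation gives that in electronic energy in the gas phase, the change from B3LYP-D3(BJ)/def2-SVP to M06-2X/def2-TZVP//B3LYP-D3(BJ)/def2-SVP raises the barrier, counted from the separated molecules, by 1.4 kcal/mol. For the other, the calculation gives that in electronic energy in the gas phase, the change from B3LYP-D3(BJ)/def2-SVP to ωB97M-V/def2-TZVP//B3LYP-D3(BJ)/def2-SVP moves the barrier, counted from the separated molecules, by 0.6 kcal/mol, which counts as about the same.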